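`C[N:8]1[CH:4]=[C:6](CC#N)[C:9](=O)[C:5]1=[O:1]`

I begin with what sits on the reacting atoms. N8 carries a methyl group. C5 carries the carbonyl oxygen O1. C9, its neighbour, is a carbonyl carbon too. C6 carries a methylene arm that ends in a cyano group. C4 carries one hydrogen and a double bond to C6. The ring has five atoms. I write the step down as drawn: `C[N:8]1[CH:4]=[C:6](CC#N)[C:9](=O)[C:5]1=[O:1]>>C/[N:8]=[CH:4]/[C:6](CC#N)=[C:9]=O.[C-:5]#[O+:1]`. As drawn, from left to right, this step is a loss of carbon monoxide from a pyrrole-2,3-dione to an imidoylketene.

Now I read the changes off the drawing. Two bonds break, N8-C5 and C5-C9. Both are bonds of C5, so C5 leaves the ring with O1. N8-C4 rises to a double bond. C9-C6 rises to a double bond. C6-C4 drops to a single bond. C5-O1 rises to a triple bond.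

What should happen? The forecaster reasoned that the bond between the two carbonyl carbons would be weak. It thought the amide-type bond N8-C5 would be stiffened by the lone pair on N8. So C5-C9 should stretch first, and N8-C5 should give way afterward. The forecaster pictured a path with two recognisable stages. It concluded that the transition state would lie late. The forecaster reasoned that the loss of an amide-type bond and a ring carbonyl bond would fix the height of the barrier.

Now I commit to the path. Unless the sentence names something else, read every energy as electronic energy at B3LYP-D3(BJ)/def2-SVP in the gas phase and every barrier as measured from the minimum at the reactant end of the path. The bond orders are of Wiberg's kind, in the IAO basis and the charges are IAO charges.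

I watch C5 and its two bonds, N8-C5 and C5-C9. 1% of the way along the stretch of the path in which the bonds change, the electronic energy at B3LYP-D3(BJ)/def2-SVP in the gas phase lies 9.7 kcal/mol above the minimum at the reactant end of the path; N8-C5 measures 1.43 Å (bond order 1.05), C5-C9 measures 1.67 Å (0.80).

Where does the transition state lie on this stretch? 60% of the stretch of the path in which the bonds change lies before the transition state. The blind forecast that the transition state would be late holds: early or late is judged here by the bond orders: on average the two breaking bonds have come 75% of their way at the transition state (early under 40%, late over 60%), which makes it late; the place on the way, in per cent of the stretch, is a second measure.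

On to the sequence of N8-C5 and C5-C9. The blind forecast that C5-C9 would change before N8-C5 along the path stays open: the calculation does not settle it. The forecast that the path would run in two stages does not hold: along the path the bonds change in one stage.

How high is the climb? The climb comes out as a 45.1 kcal/mol barrier at ωB97M-V/def2-TZVP//B3LYP-D3(BJ)/def2-SVP in the gas phase, in electronic energy, above the minimum at the reactant end of the path. Beside it stands a 47.0 kcal/mol barrier at B3LYP-D3(BJ)/def2-SVP in the gas phase, in electronic energy, above the minimum at the reactant end of the path. The blind forecast of 38.0 kcal/mol for the barrier in electronic energy above the minimum at the reactant end of the path at B3LYP-D3(BJ)/def2-SVP in the gas phase was 9.0 kcal/mol too low.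

I go back to C5 and check N8-C5 and C5-C9 once more. 75% of the way along the stretch of the path in which the bonds change, the electronic energy at B3LYP-D3(BJ)/def2-SVP in the gas phase lies 46.1 kcal/mol above the minimum at the reactant end of the path; N8-C5 measures 2.35 Å (bond order 0.16), C5-C9 measures 2.45 Å (0.13). The path goes on beyond the point at 75% of that stretch: the energy there is still 6.8 kcal/mol above the minimum at the product end of the path. The calculation finds a 39.3 kcal/mol reaction energy at B3LYP-D3(BJ)/def2-SVP in the gas phase, in electronic energy, between the minima at the two ends of the path. This step's reaction energy is better taken from ωB97M-V/def2-TZVP, which on the same geometries gives +31.1 kcal/mol.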